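`C[C:10](C(F)F)=[CH2:4].O=[N+]([O-])c1cccc([C:3](=[O:2])[O:1][OH:7])c1`

Notes to self on one position: the group on C3. Four groups are tried there, 3-nitrophenyl, isopropyl, 3,5-difluorophenyl and 4-chlorophenyl, and the rest of the reaction stays the same. The peroxy acids as drawn are `O=C(OO)c1cccc([N+](=O)[O-])c1`, `CC(C)C(=O)OO`, `O=C(OO)c1cc(F)cc(F)c1` and `O=C(OO)c1ccc(Cl)cc1`. The alkene is `C=C(C)C(F)F` in all four.

Written out with labels for the 3-nitrophenyl member, the reaction is `C[C:10](C(F)F)=[CH2:4].O=[N+]([O-])c1cccc([C:3](=[O:2])[O:1][OH:7])c1>>C[C@:10]1(C(F)F)[CH2:4][O:7]1.O=[N+]([O-])c1cccc([C:3]([OH:2])=[O:1])c1`. All four members carry the same labels on the reacting atoms, and this reading serves for each of them. C10 bears the methyl group and the difluoromethyl group, and C4 is the methylene end of the double bond. O7 is the terminal oxygen of the peroxy unit and carries H7. O1 links O7 to C3, and O2 is the carbonyl oxygen on C3.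

Three bonds form: C4-O7, C10-O7 and H7-O2. Two bonds break: O7-H7 and O7-O1. So O7 moves over to the alkene, and H7 moves over to O2. The product `C[C@:10]1(C(F)F)[CH2:4][O:7]1` carries a three-membered ring, and the other product, `[O:1]=[C:3]([OH:2])c1cccc([N+](=O)[O-])c1`, is the carboxylic acid. C4-C10 drops to a single bond. On the acid side, C3-O2 drops to a single bond and O1-C3 rises to a double bond.

What differs stands on C3, the carbon that holds O1 and O2. O7 lies two bonds from C3, through O1. The varied group changes none of its own bonds as drawn. In three members the atom joined to C3 is a carbon of a benzene ring. In the isopropyl member it is a saturated carbon bearing two methyl groups. That makes two groups as drawn: the three aryl members, and the isopropyl member alone.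

The aryl members differ in the place of their ring substituents, counted from the ring carbon joined to C3. The 3-nitrophenyl member has one nitro group at a meta position. The 3,5-difluorophenyl member has a fluorine at both meta positions. The 4-chlorophenyl member has one chlorine at the para position.

Open questions. How high is the barrier in each member? Do the aryl members stand apart from the isopropyl member? Which quantity at the reacting atoms changes from member to member along with the barrier: the reaction energy, the progress of the bonds, how evenly they change, or a distance?

Energies next. The setting, unless another is named: electronic energy, ωB97M-V/def2-TZVP//B3LYP-D3(BJ)/def2-SVP, the gas phase; a barrier is measured from the separated molecules. Setting 3-nitrophenyl beside isopropyl, the barrier in electronic energy above the separated molecules at ωB97M-V/def2-TZVP//B3LYP-D3(BJ)/def2-SVP in the gas phase for the 3-nitrophenyl member, 22.9 kcal/mol, is lower than that for the isopropyl member, 25.8 kcal/mol. The two halogen-bearing aryl members come next: the barrier in electronic energy above the separated molecules at ωB97M-V/def2-TZVP//B3LYP-D3(BJ)/def2-SVP in the gas phase for the 3,5-difluorophenyl member, 23.3 kcal/mol, and that for the 4-chlorophenyl member, 24.1 kcal/mol, are about the same. The four barriers span a range of 2.9 kcal/mol between the lowest and the highest value of the barrier in electronic energy above the separated molecules at ωB97M-V/def2-TZVP//B3LYP-D3(BJ)/def2-SVP in the gas phase in the series.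

Now the reaction energy, the first quantity to hold beside those barriers. How does it run over the members? In rising order of the reaction energy in electronic energy between the separate, relaxed molecules of the two sides at ωB97M-V/def2-TZVP//B3LYP-D3(BJ)/def2-SVP in the gas phase: the 3-nitrophenyl member, -51.9 kcal/mol, and the 3,5-difluorophenyl member, -51.5 kcal/mol, and the 4-chlorophenyl member, -51.2 kcal/mol, about the same; the isopropyl member, -49.8 kcal/mol.

Then the transition state itself. Bond orders are Wiberg bond orders in the IAO basis, at B3LYP-D3(BJ)/def2-SVP. The transition state is early in all four members. How far have the bonds come in each member? Pair by pair, the several forming and breaking bonds have made 27% of their change in bond order on average at the transition state of the 3-nitrophenyl member, and the several forming and breaking bonds have made 30% of their change in bond order on average at the transition state of the isopropyl member. For the halogen-bearing pair, the several forming and breaking bonds have made 28% of their change in bond order on average at the transition state of the 3,5-difluorophenyl member, and the several forming and breaking bonds have made 29% of their change in bond order on average at the transition state of the 4-chlorophenyl member.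

How evenly do the bonds change? The optimised structures have a synchronicity of 0.73 at the transition state of the 3-nitrophenyl member and a synchronicity of 0.74 at the transition state of the 3,5-difluorophenyl member. Beside these stand a synchronicity of 0.75 at the transition state of the 4-chlorophenyl member and a synchronicity of 0.76 at the transition state of the isopropyl member.

Now the distances, one bond pair at a time. Does O7 reach C4 and C10 evenly? C4-O7 at the transition state of the 3-nitrophenyl member, 2.07 Å, and C10-O7, 2.08 Å, are about the same, and C4-O7 at the transition state of the isopropyl member, 2.03 Å, and C10-O7, 2.05 Å, are about the same. The halogen-bearing pair reads alike in form: C4-O7 at the transition state of the 3,5-difluorophenyl member, 2.05 Å, and C10-O7, 2.08 Å, are about the same, and C4-O7 at the transition state of the 4-chlorophenyl member, 2.05 Å, and C10-O7, 2.06 Å, are about the same. In terms of progress, C4-O7 and C10-O7 are about equally far along at the transition state of the 3-nitrophenyl member, and C4-O7 and C10-O7 are about equally far along at the transition state of the isopropyl member.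

Where does H7 stand between O7 and O2? H7-O2 at the transition state of the 3-nitrophenyl member, 1.60 Å, is longer than O7-H7, 1.02 Å, and H7-O2 at the transition state of the isopropyl member, 1.56 Å, is longer than O7-H7, 1.02 Å. In terms of progress, H7-O2 and O7-H7 are about equally far along at the transition state of the 3-nitrophenyl member.

That leaves O7-O1, the peroxy bond that breaks. How long is it at each saddle point? The aryl members with fluorine and chlorine have an O7-O1 distance of 1.83 Å at the transition state of the 3,5-difluorophenyl member and an O7-O1 distance of 1.83 Å at the transition state of the 4-chlorophenyl member. Next come an O7-O1 distance of 1.82 Å at the transition state of the 3-nitrophenyl member and an O7-O1 distance of 1.86 Å at the transition state of the isopropyl member. How does it compare with the other bond that breaks? At the transition state of the 3-nitrophenyl member, O7-H7 is less advanced than O7-O1, and at the transition state of the isopropyl member, O7-O1 is further along than O7-H7.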